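Bonds to make and break in `C=[N:7][C:2](=C)C.O[C:5]#[N:6]>>C=[N:7]/[C:5](O)=[N:6]\[C:2](=C)C`: N7-C5 forms, C2-N6 forms, C2-N7 breaks, and C5-N6 drops to a double bond. On the left stands a chain with a methylene end on N7, then C2, which carries a methyl group and another methylene end. Beside it stands a two-atom unit, C5 triple-bonded to N6, with a hydroxyl group on C5. On the right the same atoms are arranged differently: N7 is bonded to C5, C5 to N6 and N6 to C2, so the two-atom unit stands in the place of the C2-N7 bond, which is lost. The hydroxyl group stays on C5, and C2 keeps its methyl group and its methylene end. No atom leaves: everything in the two starting molecules ends up in one product.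

All four bonds change in the same step, through one saddle point, and there the reacting atoms form a ring of four atoms: C2, N7, C5 and N6. How high does that saddle point stand above the two separated molecules? And how far does that figure differ from one level of theory to the next, when the structures stay the same?

The saddle point and the minima on both sides were optimised at B3LYP-D3(BJ)/def2-SVP in gas phase; every other level named here is a single point on those geometries. For what comes next, the level is B3LYP-D3(BJ)/def2-SVP in the gas phase and the energies are given in electronic energy, unless something else is named; a barrier is counted from the separated molecules.

Start with the level that produced the geometries: the step carries a barrier in electronic energy above the separated molecules at B3LYP-D3(BJ)/def2-SVP in the gas phase that comes to 54.1 kcal/mol. Leave the dispersion term off and the calculation gives a barrier in electronic energy above the separated molecules at B3LYP/def2-SVP//B3LYP-D3(BJ)/def2-SVP in the gas phase that comes to 58.9 kcal/mol. At B3LYP-D3(BJ)/def2-SVP, in electronic energy, the D3(BJ) dispersion term lowers the barrier, counted from the separated molecules, by 4.9 kcal/mol.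

Now change both functional and basis set and keep the geometries. One such single point yields a barrier in electronic energy above the separated molecules at M06-2X/def2-TZVP//B3LYP-D3(BJ)/def2-SVP in the gas phase that comes to 61.2 kcal/mol. Set against B3LYP-D3(BJ)/def2-SVP, M06-2X/def2-TZVP//B3LYP-D3(BJ)/def2-SVP raises the barrier, counted from the separated molecules, by 7.2 kcal/mol, both in electronic energy in the gas phase. The remaining single point, on the same geometries, comes out with a barrier in electronic energy above the separated molecules at ωB97M-V/def2-TZVP//B3LYP-D3(BJ)/def2-SVP in the gas phase that comes to 59.9 kcal/mol. Set against B3LYP-D3(BJ)/def2-SVP, ωB97M-V/def2-TZVP//B3LYP-D3(BJ)/def2-SVP raises the barrier, counted from the separated molecules, by 5.8 kcal/mol, both in electronic energy in the gas phase.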